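The forecaster thought first of a ring of six reacting atoms, in which a hydrogen and a methyl group would be handed from the alcohol to the nitrogen-nitrogen double bond.

What do the structures themselves say? The reactants are `NC[CH:7]([OH:4])[CH3:3]` and `[H]/[N:1]=[N:8]/[H]`. The products are `[NH2:1][NH:8][CH3:3]` and `NC[CH:7]=[O:4]`. Between these pictures O4-H4 breaks and N1-H4 forms. C7-C3 breaks and C3-N8 forms. C7-O4 rises to a double bond, and N8-N1 drops to a single bond.

How high did the forecaster expect the barrier to be? The forecaster reasoned that a methyl group is much harder to hand over than a hydrogen. It reasoned that the carbon would be held by five neighbours in a bent arrangement inside a small ring, so that its overlap with both partners would be poor. The forecaster thought that the high energy of the nitrogen-nitrogen double bond would help, but it expected the cost of breaking the carbon-carbon bond to outweigh that help. A high barrier was therefore expected.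

Where did the forecaster expect the methyl carbon to sit? It should lie between its old and its new partner, with both partial bonds long. The length guessed for the new carbon-nitrogen bond came from that image.

And the hydrogen? The forecaster judged its transfer to be the easy part. It reasoned that the growing carbonyl group would make the hydroxyl hydrogen acidic, and that the nitrogen receiving it would become basic. The hydrogen was expected to be shared between oxygen and nitrogen, still a little closer to the oxygen.

What look of the transition state would result? The forecaster argued that both heavy-atom bonds would be stretched alike and that the hydrogen would be partly transferred, so it expected a central transition state.

The RGD1 data set reports no path followed from this saddle point at a DFT level; it assigned the saddle point to this reaction with a trained classifier. The saddle point and the energies are the set's: electronic energies at B3LYP-D3/TZVP in the gas phase, each side as the set optimised it, each molecule on its own. Ours, at B3LYP-D3(BJ)/def2-SVP on the set's geometries, are the bond orders (Wiberg, IAO basis) and the IAO charges.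

Where is the hydrogen at the saddle point? The optimised structure has an N1-H4 distance of 1.06 Å at the transition state and an O4-H4 distance of 1.57 Å. On the new bond to nitrogen: the forecast of 1.35 Å for N1-H4 came out 0.29 Å too long.

Where is the methyl carbon? The same geometry shows a C3-N8 distance of 2.37 Å and a C7-C3 distance of 2.18 Å. The forecast of 2.10 Å for C3-N8 came out 0.27 Å too short.

How far has each bond come? For the hydrogen, N1-H4 stands at 79% of its change in bond order, and O4-H4 stands at 82% of its change in bond order. For the methyl group, C7-C3 stands at 54% of its change in bond order, and C3-N8 stands at 33% of its change in bond order. Within the methyl transfer, C7-C3 is further along than C3-N8 at the transition state. Of the two bonds that form, the bond order of N1-H4 at the transition state, 0.73, is larger than that of C3-N8, 0.34. The two bonds that change their order appear as C7-O4 with a bond order of 1.47 at the transition state and N8-N1 with a bond order of 1.57.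

What does that make of the transition state as a whole? Over all four, the four forming and breaking bonds have made 62% of their change in bond order on average. As to its position, the blind forecast that the transition state would be central does not hold: this is a late transition state.

How do the two sides stand in energy? The calculation finds a -10.0 kcal/mol reaction energy. The way back has a reverse barrier of 58.0 kcal/mol above the separate products.

How high is the forward climb? It comes out as a barrier above the separate reactants that comes to 47.9 kcal/mol. Set beside this value, the blind forecast of 60.0 kcal/mol for the barrier came out 12.1 kcal/mol too high. A second calculation, at the more reliable ωB97M-V/def2-TZVP//B3LYP-D3(BJ)/def2-SVP and with each molecule at its lowest located minimum, gives this step a forward barrier of 67.7 kcal/mol and a reaction energy of +0.7 kcal/mol.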